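`O=C1N(CCOc2c1c(ncn2)N)c1ccc([C@H]2CC[C@@H](CC2)C[C:6](=[O:8])[N:2]2[CH2:3][CH2:1][CH:4]([O:7]C)[CH2:9][CH2:5]2)cc1`

Start with the rings. A piperidine ring is joined through its nitrogen N2 to the carbonyl carbon C6, and C6, which also holds O8, reaches through a methylene group to a cyclohexane ring. The far corner of that cyclohexane holds a benzene ring, whose opposite corner is bonded to the nitrogen of a lactam ring. That lactam ring also contains an ether oxygen and shares an edge with a pyrimidine ring bearing an amino group. On the piperidine, C4 carries the methoxy group through O7.

`O=C1N(CCOc2c1c(ncn2)N)c1ccc([C@H]2CC[C@@H](CC2)C[C:6](=[O:8])[N:2]2[CH2:3][CH2:1][CH:4]([O:7]C)[CH2:9][CH2:5]2)cc1`

You asked what it costs this ring to move, and the atoms to follow are C1, C3, N2, C5, C9 and C4, joined as C1-C3, C3-N2, N2-C5, C5-C9, C9-C4 and C4-C1. What happens here is a piperidine ring leaving its chair. The chair is the one in which O7 on C4 is equatorial. The ring sets out as a chair and finishes as a boat-like form. OrbMol v2 (a neural network potential) gave the energies and structures.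

The forecaster looked at the drawing and began at N2: acylated and conjugated with the carbonyl, it sat almost flat, and that flatness seemed to matter most, as the torsions around it were already partly relaxed and distortion looked somewhat cheaper than in plain cyclohexane. Against this, the forecaster reasoned that the amide plane had to stay roughly intact, while C3 and C5 stayed eclipsed with the amide substituents with little change along the path. The natural route seemed to put a half-chair-like crest at the carbon end, near C1, C4 and C9, where torsions had to pass through eclipsing, and this was taken as the main cost, giving a barrier a little under that of the carbocycle. The methoxy oxygen O7 started equatorial and was pictured as isoclinal or pseudo-equatorial in the twist form, adding little steric penalty. Its polar carbon-oxygen bond, the forecaster thought, might feel the amide dipole and gain a touch of stabilisation in the gas phase if the twist brought O7 toward the electron-poor amide region. The long tail beyond the carbonyl, with its cyclohexane and fused aromatic system, was dismissed as a distant spectator. The twist-boat was thus placed above the chair by a little less than in the carbocycle.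

Now the calculation. Energies are gas-phase electronic energy, counted from the first minimum. The ring climbs out of the chair over a barrier of 7.2 kcal/mol. The barrier comes from a single initial conformer. The forecast of 10.0 kcal/mol for the barrier proved 2.8 kcal/mol too high. The end lies 4.2 kcal/mol above the start. For the end minus the start the guess came to 4.8 kcal/mol, 0.6 kcal/mol too high. The path also has a barrier of 3.0 kcal/mol for the way back. At the saddle point the ring's puckering amplitude comes to 0.60 Å; it is 0.56 Å in the chair and 0.73 Å in the boat-like form. At the saddle point the sum of the three bond angles at N2 comes to 360°; it is about 360° in the chair and about 360° in the boat-like form. At the saddle point the twist about N2-C6 (zero when flat) comes to about 0°. The potential approximates ωB97M-V/def2-TZVPD. Your answer, then, sits in that climb from the chair over the crest. The step ends before the opposite chair, which was not computed.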